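I start at the gold and the groups beside it: `[Au+:2]<-1(<-[C:4](C)#[C:1]1c1c(ccc(c1)C(N(C)Cc1cc2ccccc2n1C)=O)[NH2:3])<-[P:5](c1ccccc1)(c1ccccc1)c1ccccc1>>[Au:2]([C:1]1c2cc(C(=O)N(C)Cc3n(c4ccccc4c3)C)ccc2[NH2+:3][C:4]=1C)<-[P:5](c1ccccc1)(c1ccccc1)c1ccccc1`

An arrow in the drawing marks a ligand atom that lends electrons to the metal, and arrows from neighbouring carbons stand for one side-on hold. The ligands on Au2 at the start include triphenylphosphine. The alkyne C1-C4 sits on Au2 as well, and C4 carries a methyl group. The neural network potential OrbMol v2 gave both geometries and energies. I follow the rest of the drawing. C1 and N3 sit on neighbouring carbons of a benzene ring. An amide group sits on that ring too, and its nitrogen bears a methyl group and a methylene link to an indole. The indole nitrogen carries a methyl group of its own. By the drawing, C4-N3 forms, and Au2-C4 breaks. The step is the closure of a five-membered ring by a neighbouring heteroatom on a gold-bound alkyne. The complex carries one positive charge overall, with no counterion.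

The forecaster was given the structures, the type of step, the method and a remark on the start, but no number. The forecaster pictured the gold cation pulling density from the triple bond, which opened C4 to attack, and then slipping toward C1 as its contact with C4 loosened. It judged N3 a weak nucleophile, its lone pair shared with the benzene ring and drained further by the amide carbonyl para to it. It also counted the cost of bending the alkyne on its tether and of turning N3 into a charged ammonium centre, while the methyl group on C4 helped carry positive charge and the phosphine stayed remote. From those reasons the forecaster judged the barrier moderate. With a new carbon-nitrogen bond and a firm gold-vinyl bond set against the lost alkyne pi bond, and with no base to take a proton, the forecaster saw a mildly downhill step. With so little driving force, it reasoned that the saddle lay central to slightly late, with C4-N3 still well stretched and Au2-C4 clearly beyond its starting contact.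

Now I open the calculation. I take the energies first. OrbMol v2 was fitted to ωB97M-V/def2-TZVPD, and a small network taught at that level on like steps corrected its electronic energies. The electronic energies hold no zero-point energy. The scale is gas-phase electronic energy, from the first minimum. This step has a barrier that comes to 14.7 kcal/mol. The barrier belongs to a single initial conformer. For the barrier the forecast was 13.0 kcal/mol, 1.7 kcal/mol too low. The end lies 5.1 kcal/mol below the start. The guess for the end minus the start, -5.0 kcal/mol, proved 0.1 kcal/mol too high.

Then I walk through the geometry. Au2-C1 goes from 2.30 Å before the step to 2.11 Å at the transition state and to 2.07 Å after the step. At the transition state C1-C4 measures 1.26 Å; it is 1.23 Å before the step and 1.33 Å after the step. The angle Au2-C1-C4 is 74° before the step, 110° at the transition state and 132° after the step. The angle P5-Au2-C1 is 175° both at the transition state and after the step. Now the bonds that the forecaster named. At the transition state C4-N3 is 2.32 Å, after the step 1.53 Å. The guess for C4-N3 at the transition state, 1.95 Å, came out 0.37 Å too short. Au2-C4 passes from 2.29 Å before the step to 2.80 Å at the transition state and to 3.12 Å after the step. On Au2-C4 in the transition state the forecaster offered 2.60 Å, which is 0.20 Å too short.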